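I have a four-membered lactone with a cyano-bearing aromatic ring on it: which bonds change when it loses carbon dioxide, and how high is the barrier?

Let us start with what sits on and next to the reacting atoms in the drawing: `N#Cc1ccc([C@@H:5]2[CH2:2][C:6](=O)[O:3]2)cc1>>N#Cc1ccc([CH:5]=[CH2:2])cc1.O=[C:6]=[O:3]`. As drawn, from left to right, this step is a loss of carbon dioxide from a beta-lactone ([2+2] cycloreversion to an alkene).

The reactant, `N#Cc1ccc([C@@H:5]2[CH2:2][C:6](=O)[O:3]2)cc1`, holds a ring of four atoms, and going around it you meet C5, C2, C6 and O3. C5 carries one hydrogen and a benzene ring, and that benzene ring holds a cyano group at the position opposite C5. C5 is also the one stereocentre of the molecule, drawn with a single configuration. Its neighbour C2 is a methylene carbon with two hydrogens and no other substituent. C6 is the carbonyl carbon of the lactone, with a double bond to an oxygen outside the ring. O3 is the ring oxygen of the ester group, joined to C6 on one side and to C5 on the other. The aromatic ring therefore stands on C5, the carbon that also holds the ester oxygen, and C2 lies directly beside the carbonyl carbon.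

Now the changes. C2-C6 breaks: this is the link between the methylene carbon and the carbonyl carbon. C5-O3 breaks as well: this is the link between the carbon with the aromatic ring and the ring oxygen. These two bonds share no atom. No bond forms between atoms that were unconnected, and no hydrogen changes its place. C2-C5 rises to a double bond in `[CH2:2]=[CH:5]c1ccc(C#N)cc1`, where C5 bears the hydrogen and the aromatic ring and C2 is a terminal methylene end. O3-C6 rises to a double bond in `O=[C:6]=[O:3]`, where C6 bears two oxygens and nothing else.

In this class one molecule passes through the saddle point; level, geometries and harmonic frequencies: B3LYP-D3(BJ)/def2-SVP; an ideal gas, 298.15 K, 1 atm; barriers count from the reactant at its lowest located minimum. From electronic to Gibbs free energy a barrier adds three changes: zero-point energy, thermal enthalpy, and entropy times minus the temperature. The barrier goes from 34.0 kcal/mol in electronic energy to 31.0 kcal/mol in free energy: by -3.0 kcal/mol. The entropy term alone comes to -0.9 kcal/mol: a single molecule keeps its translation and nearly all its rotation on the way to the saddle point. 170 reactions counted for the class: a median correction of -2.9 kcal/mol, four in five between -3.4 kcal/mol and -2.3 kcal/mol; here it lies inside that range. What to try on a further reaction of the class: take off 2.9 kcal/mol, allow a margin of 0.6 kcal/mol; at least four cases in five stayed inside that. For this reaction the median correction gives 31.1 kcal/mol, the computed barrier 31.0 kcal/mol: a gap of 0.1 kcal/mol, inside the margin.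

How often such an estimate holds was counted on some computed cases of the class; for further cases it may hold less often.

B3LYP-D3(BJ)/def2-SVP puts this step's electronic barrier too low: on the same geometries ωB97M-V/def2-TZVP gives 41.2 kcal/mol.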